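`C[c:7]1[n:8][n:4][cH:5][n:10][n:9]1.CC[C:1](C)=[CH2:2]>>CC[C@@:1]1(C)[C@:7]2(C)[N:8]=[N:4][C@@H:5]([N:10]=[N:9]2)[CH2:2]1`

`C[c:7]1[n:8][n:4][cH:5][n:10][n:9]1.C[C:1](C)=[CH2:2]>>C[C@:7]12[N:8]=[N:4][C@H:5]([N:10]=[N:9]1)[CH2:2][C:1]2(C)C`

The pair shown is made of two reactions of a single class: each time, from left to right as drawn, a Diels-Alder reaction of an azine with an alkene or allene.

In the ethyl member and the methyl member alike, one partner on the left-hand side is the same azine: a six-membered ring of four nitrogen atoms, N8, N4, N10 and N9, and two carbon atoms, C7 bearing a methyl group and C5 bearing a hydrogen. The other partner is an alkene whose methylene carbon C2 is doubly bonded to C1. Each right-hand side is one bicyclic molecule with C7 and C5 as its bridgeheads, linked by three two-atom bridges: N8 and N4, N9 and N10, C1 and C2. Two bonds form, C7-C1 and C5-C2. No bond breaks. C1-C2 drops to a single bond. N8-N4 and N9-N10 each rise to a double bond. C7-N8, C7-N9, N4-C5 and N10-C5 each drop to a single bond. The one group that is changed stands on C1: an ethyl group in the ethyl member, a methyl group in the methyl member, beside a second methyl group present in both. On the left-hand side it stands directly on the alkene carbon C1. On the right-hand side it stands directly on the ring carbon C1, which is bonded to C7 and C2.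

Right-hand side less left-hand side, taken between the separate, relaxed molecules of the two sides: that is either member's reaction energy; which member has the lower, that is the more negative, reaction energy is said only for differences above 1.0 kcal/mol; the four reaction energies are electronic energies, computed for the gas phase; the four numbers rest on the structures optimised at B3LYP-D3(BJ)/def2-SVP.

Taken at B3LYP/def2-SVP, the reaction energy is -7.8 kcal/mol in the ethyl member's case and -9.0 kcal/mol in the methyl member's; the two differ by 1.2 kcal/mol, with the methyl member the lower.

The ethyl member has a reaction energy of -19.3 kcal/mol at B3LYP-D3(BJ)/def2-SVP, the methyl member one of -19.8 kcal/mol; with a difference of 0.5 kcal/mol no lower member is named.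

Subtracting the ethyl member's reaction energy from the methyl member's gives the energy of a formal exchange: the methyl member's reaction forwards, the ethyl member's backwards.

From B3LYP/def2-SVP to B3LYP-D3(BJ)/def2-SVP, -11.5 kcal/mol is the shift of the ethyl member's reaction energy and -10.8 kcal/mol that of the methyl member's; the difference between the two changes by 0.7 kcal/mol, from -1.2 kcal/mol to -0.5 kcal/mol.

Within the class (319 counted pairs from 277 reactions), a pair's difference changes by a median of 1.0 kcal/mol, against 10.3 kcal/mol for a reaction energy alone, both as sizes; in eight pairs out of ten the change is 2.0 kcal/mol or less; ranking is possible at B3LYP/def2-SVP for 261 pairs: at B3LYP-D3(BJ)/def2-SVP the ranking comes out the same in 209, opposite in 1, too close to call in 51; this pair is one of the pairs counted for the class.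

If a pair is a new one of this class, take the difference at B3LYP-D3(BJ)/def2-SVP to be its value at B3LYP/def2-SVP: within 2.0 kcal/mol of that value eight times out of ten; the ranking is kept in 209 of 261 ranked pairs; single reaction energies are shifted at least twice as much, 10.3 kcal/mol against 1.0 kcal/mol in the median; whether either level is right in itself, these counts do not say.

Held against that rule, this pair's difference changes by 0.7 kcal/mol, within the rule's 2.0 kcal/mol; at B3LYP/def2-SVP the lower reaction energy belongs to the methyl member; at B3LYP-D3(BJ)/def2-SVP the call is too close.

How often such an estimate holds was counted on some computed cases of the class; for further cases it may hold less often.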